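The structures come first: `C/[N:3]=[C:4](\C1CCC1)[C:7](C)=[N+:1]=[N-:9]>>C[n:3]1[c:4](C2CCC2)[c:7](C)[n:1][n:9]1`. N3 carries a methyl group and is double-bonded to C4. C4 carries the cyclobutyl group and is joined to C7. C7 carries another methyl group and the diazo unit, with N1 bound to C7 and N9 at its end. The one bond drawn as new is N3-N9, and it joins the two ends of the chain N3, C4, C7, N1, N9. The product carries a five-membered ring.

As drawn, from left to right, this step is a ring closure of an alpha-diazoimine to a 1,2,3-triazole.

What has to be known next? How high is the saddle point on the way to that bond, what separates the two sides in energy, and how far do both numbers depend on the level used? The saddle point and the minima on both sides were optimised at B3LYP-D3(BJ)/def2-SVP, and every other level named here is a single point on those geometries.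

What follows is electronic energy at B3LYP-D3(BJ)/def2-SVP in the gas phase wherever nothing else is named, with each barrier counted from the reactant at its lowest located minimum. The calculation gives a barrier in electronic energy above the reactant at its lowest located minimum at B3LYP-D3(BJ)/def2-SVP in the gas phase that comes to 8.5 kcal/mol. For the whole step it finds a reaction energy in electronic energy between the separate, relaxed molecules of the two sides at B3LYP-D3(BJ)/def2-SVP in the gas phase that comes to -27.9 kcal/mol.

What happens to these numbers if the basis set stays and the functional changes? The single point on the same geometries yields a barrier in electronic energy above the reactant at its lowest located minimum at ωB97X-D/def2-SVP//B3LYP-D3(BJ)/def2-SVP in the gas phase that comes to 8.5 kcal/mol. For the whole step, the computed value is a reaction energy in electronic energy between the separate, relaxed molecules of the two sides at ωB97X-D/def2-SVP//B3LYP-D3(BJ)/def2-SVP in the gas phase that comes to -34.9 kcal/mol. How far does that barrier stand from the one at the geometry's own level? In electronic energy in the gas phase, the change from B3LYP-D3(BJ)/def2-SVP to ωB97X-D/def2-SVP//B3LYP-D3(BJ)/def2-SVP moves the barrier, counted from the reactant at its lowest located minimum, by 0.0 kcal/mol, which counts as about the same.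

One further functional remains, taken with two basis sets in turn. What does the first pair give? The single point on the same geometries comes out with a barrier in electronic energy above the reactant at its lowest located minimum at M06-2X/6-31G(d)//B3LYP-D3(BJ)/def2-SVP in the gas phase that comes to 10.7 kcal/mol. The two sides of the step then stand at a reaction energy in electronic energy between the separate, relaxed molecules of the two sides at M06-2X/6-31G(d)//B3LYP-D3(BJ)/def2-SVP in the gas phase that comes to -33.0 kcal/mol. Again the sceptic's question is the distance from the geometry's own level. In electronic energy in the gas phase, the change from B3LYP-D3(BJ)/def2-SVP to M06-2X/6-31G(d)//B3LYP-D3(BJ)/def2-SVP raises the barrier, counted from the reactant at its lowest located minimum, by 2.1 kcal/mol.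

And with the other basis set? The calculation now arrives at a barrier in electronic energy above the reactant at its lowest located minimum at M06-2X/6-311+G(d,p)//B3LYP-D3(BJ)/def2-SVP in the gas phase that comes to 11.2 kcal/mol. For the whole step it has a reaction energy in electronic energy between the separate, relaxed molecules of the two sides at M06-2X/6-311+G(d,p)//B3LYP-D3(BJ)/def2-SVP in the gas phase that comes to -31.1 kcal/mol. Against the geometry's own level, one last question stays open: by how much has the barrier moved? In electronic energy in the gas phase, the change from B3LYP-D3(BJ)/def2-SVP to M06-2X/6-311+G(d,p)//B3LYP-D3(BJ)/def2-SVP raises the barrier, counted from the reactant at its lowest located minimum, by 2.6 kcal/mol.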